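`COC(=O)[N-:2][N+:3](C)=[CH2:1].C[CH:8]=[CH2:6]`

C1-C8 and N2-C6 are the two bonds you have to make, and you can find their atoms in the reaction as drawn: `COC(=O)[N-:2][N+:3](C)=[CH2:1].C[CH:8]=[CH2:6]>>COC(=O)[N:2]1[N:3](C)[CH2:1][C@@H:8](C)[CH2:6]1`. As drawn, from left to right, this step is a 1,3-dipolar cycloaddition of an azomethine imine to an alkene. What are you looking at on the left? One molecule, `[CH2:1]=[N+:3](C)[N-:2]C(=O)OC`, is an open chain: C1 is a methylene end, double-bonded to N3, and N3 carries a methyl group and the formal positive charge. N3 is bonded to N2, which carries the formal negative charge and a methoxycarbonyl group. The other molecule, `[CH2:6]=[CH:8]C`, is propene: C6 is its methylene end, C8 is the carbon that bears the methyl group, and these two atoms share a double bond. And on the right? You have one molecule, `COC(=O)[N:2]1[CH2:6][C@H:8](C)[CH2:1][N:3]1C`, with no formal charges and a saturated five-membered ring that runs N2, N3, C1, C8, C6. What has to give way to make that ring? C1-N3 drops to a single bond, and C8-C6 drops to a single bond. Where is the methyl group of propene now? It stands on C8, the ring carbon between C1 and C6, which is drawn as a stereocentre of one configuration. By reaction energy is meant the difference between the separate, relaxed molecules of the two sides; all energies are electronic energies in the gas phase; both levels are run on one set of geometries, from B3LYP-D3(BJ)/def2-SVP. The reaction energy of this step is -43.1 kcal/mol at B3LYP/def2-SVP, -49.7 kcal/mol at B3LYP-D3(BJ)/def2-SVP: a shift of -6.6 kcal/mol. Within the class, over 238 counted steps, the shift has a median of -8.8 kcal/mol, eight of ten from -10.7 kcal/mol to -7.3 kcal/mol; this step is among those counted and lies over that span. For a further step in this class, the estimate of the reaction energy at B3LYP-D3(BJ)/def2-SVP is the value at B3LYP/def2-SVP less 8.8 kcal/mol, give or take 1.9 kcal/mol, that span's farthest reach from its median; that margin is on the change of level alone. On this step: -43.1 kcal/mol less 8.8 kcal/mol gives -51.9 kcal/mol; the value computed at B3LYP-D3(BJ)/def2-SVP is -49.7 kcal/mol, 2.2 kcal/mol away, outside the margin.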